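`[BH3-:7][NH3+:8].c1ccc(/[N:3]=[CH:1]/c2ccco2)cc1>>[BH2:7][NH2:8].c1ccc([NH:3][CH2:1]c2ccco2)cc1`

`[BH3-:7][NH3+:8].c1ccc(/[N:3]=[CH:1]/C2CC2)cc1>>[BH2:7][NH2:8].c1ccc([NH:3][CH2:1]C2CC2)cc1`

As drawn, from left to right, either reaction is a transfer of two hydrogens from an amine borane to an imine.

Both reactions start from the same amine borane, in which B7 and N8 are joined by a single bond. B7 bears H7 and two other hydrogens, N8 bears H8 and two other hydrogens, and the drawing places a formal negative charge on boron and a formal positive charge on nitrogen. The imine core is also common to both: C1 is doubly bonded to N3, N3 carries a phenyl ring, and C1 carries one hydrogen and one other group. In the 2-furyl member and the cyclopropyl member alike, H8-N3 and H7-C1 form, H8-N8 and B7-H7 break, and C1-N3 drops to a single bond. The one group that is changed is the group on C1. In the 2-furyl member it is a five-membered ring of four carbons and one oxygen, bound to C1 through the ring carbon next to that oxygen. In the cyclopropyl member it is a saturated three-membered ring of carbon atoms. In each case the group stands directly on a reacting atom, C1, which acquires the new bond to the former H7. Each member gives a secondary amine, in which N3 holds the former H8, the phenyl ring and C1, and C1 holds the former H7, its original hydrogen and the changed group. The second product is the same for both: a boron-nitrogen molecule in which B7 and N8 each keep two hydrogens.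

The barriers are told at B3LYP-D3(BJ)/def2-SVP, in the gas phase, all of them; two barriers that lie 1.0 kcal/mol or less apart count as too close to call; no structure is optimised anew for the other kind of energy: geometries and harmonic frequencies are those of B3LYP-D3(BJ)/def2-SVP; the zero of both barriers is the separated molecules; for the free energies every molecule counts as an ideal gas at 1 atm and 298.15 K; from two separated molecules a barrier in free energy also counts the free motion that is lost when the two move as one at the saddle point, which the electronic energy leaves out.

In electronic energy the calculation gives 5.8 kcal/mol for the 2-furyl member and 3.5 kcal/mol for the cyclopropyl member; the gap is 2.3 kcal/mol, and the lower barrier is the cyclopropyl member's.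

In free energy the barrier is 15.1 kcal/mol for the 2-furyl member and 13.7 kcal/mol for the cyclopropyl member: the cyclopropyl member has the lower one, by 1.4 kcal/mol.

From electronic energy to free energy the 2-furyl member's barrier moves by +9.3 kcal/mol and the cyclopropyl member's by +10.2 kcal/mol; the cyclopropyl member's barrier less the 2-furyl member's makes a gap of -2.3 kcal/mol before the change and of -1.4 kcal/mol after, a move of 0.9 kcal/mol.

Among 77 counted pairs that 79 reactions of the class form, the same change of the kind of energy moves a barrier by 10.5 kcal/mol in the median and a pair's gap by 0.6 kcal/mol, sizes without sign; eight of ten gaps move by 1.1 kcal/mol or less; of the 45 pairs whose gap is called in electronic energy, the order is kept in free energy by 33, turned round by none and too close to call for 12; this pair is one of those counted.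

Where a further pair of the class comes in, take the gap in electronic energy as the estimate of the gap in free energy, usually to within 1.1 kcal/mol; against a gap's 0.6 kcal/mol, a barrier's own median move is 10.5 kcal/mol: twice as much or more; how true the harmonic treatment is lies outside these numbers.

This pair's gap moves by 0.9 kcal/mol, within the 1.1 kcal/mol that eight of ten keep; and the order stands: the lower barrier is the cyclopropyl member's in electronic energy and in free energy.

How often such an estimate holds was counted on some computed cases of the class; for further cases it may hold less often.

With the geometries unchanged, a better level, ωB97M-V/def2-TZVP, gives electronic barriers of 12.7 kcal/mol for the 2-furyl member and 11.2 kcal/mol for the cyclopropyl member.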